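`Cl[C:7]#[N+:1][O-:2].COC(=O)[C:4]1=[CH:5]CCC1=O`

Two bonds have to be made in this step: C7-C5 forms and O2-C4 forms. No bond is broken outright. In the drawn structures C7-N1 drops to a double bond, and C5-C4 drops to a single bond. The reactants are `Cl[C:7]#[N+:1][O-:2]` and `COC(=O)[C:4]1=[CH:5]CCC1=O`. In the former, C7 bears the chlorine, N1 carries a formal positive charge, and O2 carries a formal negative charge. In the latter, C4 and C5 are joined by a double bond inside a ring of five carbon atoms. C4 bears the methyl ester group and is joined to the ring carbonyl carbon. C5 bears a hydrogen. The product is `COC(=O)[C@@:4]12C(=O)CC[C@@H:5]1[C:7](Cl)=[N:1][O:2]2`. Here C7, N1, O2, C4 and C5 make up a new ring, fused to the carbocycle along the bond between C4 and C5. At the transition state the reacting atoms form a ring of five atoms, with a carbonyl group s-cis to the reacting double bond beside it.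

How high does this saddle point lie, and how does the answer depend on the way in which it is quoted? One saddle point can carry several barrier values, each correct in its own convention, so the convention comes before any value. In this paragraph, what follows is electronic energy at ωB97M-V/def2-TZVP on geometries from B3LYP-D3(BJ)/def2-SVP in the gas phase wherever nothing else is named, with each barrier counted from the separated molecules. In that convention the cycloaddition has a barrier in electronic energy above the separated molecules at ωB97M-V/def2-TZVP//B3LYP-D3(BJ)/def2-SVP in the gas phase that comes to 7.8 kcal/mol.

What do other functionals and basis sets give on the same geometries? Set side by side, the barrier in electronic energy above the separated molecules in the gas phase, always with the saddle point and the minima on both sides as optimised at B3LYP-D3(BJ)/def2-SVP, comes to 1.9 kcal/mol at B3LYP-D3(BJ)/def2-SVP, 5.4 kcal/mol at B3LYP-D3(BJ)/def2-TZVP, 7.5 kcal/mol at M06-2X/6-311+G(d,p), 5.7 kcal/mol at PBE0-D3(BJ)/def2-TZVP and 7.8 kcal/mol at ωB97M-V/def2-TZVP. Each can also be stated as a shift against the method that supplied the geometries. With the basis set alone exchanged, going from B3LYP-D3(BJ)/def2-SVP to B3LYP-D3(BJ)/def2-TZVP//B3LYP-D3(BJ)/def2-SVP, in electronic energy in the gas phase, raises the barrier, counted from the separated molecules, by 3.5 kcal/mol. For a second functional, going from B3LYP-D3(BJ)/def2-SVP to PBE0-D3(BJ)/def2-TZVP//B3LYP-D3(BJ)/def2-SVP, in electronic energy in the gas phase, raises the barrier, counted from the separated molecules, by 3.7 kcal/mol. For a third, going from B3LYP-D3(BJ)/def2-SVP to M06-2X/6-311+G(d,p)//B3LYP-D3(BJ)/def2-SVP, in electronic energy in the gas phase, raises the barrier, counted from the separated molecules, by 5.5 kcal/mol.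

What does a surrounding medium do to the barrier? Four continuum descriptions were applied to the same structures. For the first model of acetonitrile, going from the gas phase to a conductor-like polarizable continuum model of acetonitrile at B3LYP-D3(BJ)/def2-SVP, in electronic energy, raises the barrier, counted from the separated molecules, by 1.2 kcal/mol. With the second model of that solvent, going from the gas phase to the SMD (solvation model based on density) continuum model of acetonitrile at B3LYP-D3(BJ)/def2-SVP, in electronic energy, moves the barrier, counted from the separated molecules, by 0.7 kcal/mol, which counts as about the same. Turning to toluene, going from the gas phase to a conductor-like polarizable continuum model of toluene at B3LYP-D3(BJ)/def2-SVP, in electronic energy, moves the barrier, counted from the separated molecules, by 0.7 kcal/mol, which counts as about the same. In the remaining description, going from the gas phase to the SMD (solvation model based on density) continuum model of toluene at B3LYP-D3(BJ)/def2-SVP, in electronic energy, raises the barrier, counted from the separated molecules, by 1.1 kcal/mol.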